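A: What happens in this step, `CCOC(=O)C[N+:1]([B-:9](F)(F)[CH2:3][CH:2]=[CH2:5])=[CH2:6]>>CCOC(=O)C[N:1]([B:9](F)F)[CH2:6][CH2:5][CH:2]=[CH2:3]`?

B: Begin with the ring of six atoms in which the bonds change: B9, C3, C2, C5, C6 and N1. Walk round it as drawn. B9 is bonded to C3, C3 to C2, and C2 carries a double bond to C5. On the other side, B9 is bonded to N1, and N1 carries a double bond to C6. C5 and C6 are the two open ends of this chain, so C5-C6 forms and closes the ring, and C3-B9 breaks. In the product, C2-C3 is drawn double, while C5-C2 and N1-C6 are drawn single. Two fluorines stay on B9, and a methylene carrying the ester group stays on N1. B9 bears a formal negative charge and N1 a formal positive one on the left; on the right, both are neutral. The step drawn here, read from left to right, is a transfer of the allyl group from boron to the imine carbon within the adduct of an allylborane with an imine, over a ring of six, giving an aminoborane.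

Now the open questions. How long are the two reacting bonds at the saddle point? The optimised structure has C5-C6 at 2.13 Å and C3-B9 at 1.88 Å at the transition state. For scale, the path opens with a C3-B9 distance of 1.63 Å at the reactant end of the path and closes with a C5-C6 distance of 1.54 Å at the product end of the path.

The bond orders are of Wiberg's kind, in the IAO basis and the charges are IAO charges, at B3LYP-D3(BJ)/def2-SVP. How far has each bond travelled? C5-C6 has covered 43% of the way to its product bond order at the transition state, and C3-B9 has covered 36% of the way to its product bond order. Where does that place the saddle point between the two ends? The two forming and breaking bonds have made 40% of their change in bond order on average, and the saddle point is early.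

Does one bond wait for the other? Along the path C5-C6 and C3-B9 change together, and the path runs in one stage.

What of the other bonds in the ring? The allyl part has C2-C3 with a bond order of 1.34 at the transition state and C5-C2 with a bond order of 1.47. On the nitrogen side stand N1-C6 with a bond order of 1.39 and B9-N1 with a bond order of 0.88.

Does charge shift on the two carbons that join? The path opens with a charge of -0.04 e on C6 at the reactant end of the path, and the saddle point has a charge of -0.10 e on C6 at the transition state. The partner carbon starts with a charge of -0.32 e on C5 at the reactant end of the path, and the saddle point has a charge of -0.32 e on C5 at the transition state.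

How high is the climb? Unless something else is named, barriers are counted from the minimum at the reactant end of the path and given in electronic energy, in the gas phase, at ωB97M-V/def2-TZVP//B3LYP-D3(BJ)/def2-SVP. This step's numbers are for its boat transition state. The calculation gives a barrier of 13.0 kcal/mol above the minimum at the reactant end of the path, in electronic energy at ωB97M-V/def2-TZVP//B3LYP-D3(BJ)/def2-SVP in the gas phase.

And where does the step end, at `C=CCCN(CC(=O)OCC)B(F)F`? The step closes with a -28.6 kcal/mol reaction energy between the minima at the two ends of the path, in electronic energy at ωB97M-V/def2-TZVP//B3LYP-D3(BJ)/def2-SVP in the gas phase.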